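`Fc1c(F)c(F)c(C[C:1]#[CH:7])c(F)c1F.C1CO[BH:8]O1`

Bonds to keep track of, by label: C1-B8, C7-H8 and B8-H8, across this reaction: `Fc1c(F)c(F)c(C[C:1]#[CH:7])c(F)c1F.C1CO[BH:8]O1>>Fc1c(F)c(F)c(C[C:1](=[CH2:7])[B:8]2OCCO2)c(F)c1F`. The step drawn here, read from left to right, is a hydroboration of an alkyne by a free monomeric borane, boron and hydrogen adding to one side over four centres.

Left side, the alkyne `[CH:7]#[C:1]Cc1c(F)c(F)c(F)c(F)c1F`: C1 and C7 are the two carbons of the triple bond. C7 is the terminal one and carries one hydrogen of its own. C1 carries a methylene group, and that methylene links it to a benzene ring with fluorine on each of the other five ring positions. The other molecule on the left is the borane `[BH:8]1OCCO1`: a five-membered ring of B8, two oxygens and two methylene carbons, with the two carbons bonded to each other and each bonded to one oxygen. B8 is bonded to both oxygens and to H8, its one hydrogen.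

The right side is one molecule, `[CH2:7]=[C:1](Cc1c(F)c(F)c(F)c(F)c1F)[B:8]1OCCO1`. C1-B8 is a new bond: the boron of the ring is attached to the internal alkyne carbon, the one bearing the methylene. C7-H8 is a new bond and B8-H8 is lost: H8 passes from B8 to C7, the terminal carbon. C7 bears two hydrogens on this side, its original one and the former H8, which makes it a methylene end. C1-C7, drawn triple on the left, is drawn double on the right. Besides C7, C1 has two partners here, B8 and the methylene carbon. B8 has three partners, C1 and the two ring oxygens, and no hydrogen.

Both levels are run on one set of geometries, from B3LYP-D3(BJ)/def2-SVP; the energies are electronic, in the gas phase; each reaction energy is taken between the separate, relaxed molecules of the two sides. From B3LYP-D3(BJ)/def2-SVP to ωB97M-V/def2-TZVP this step's reaction energy goes from -55.1 kcal/mol to -51.0 kcal/mol, a shift of +4.1 kcal/mol. Within the class, over 155 counted steps, the median shift is +3.7 kcal/mol, with eight of ten between +2.9 kcal/mol and +4.3 kcal/mol; this step, one of those counted, lies inside that span. On a further step of the class, the estimate of the reaction energy at ωB97M-V/def2-TZVP is the value at B3LYP-D3(BJ)/def2-SVP plus 3.7 kcal/mol, give or take 0.8 kcal/mol (how far that span reaches from its median); that margin is on the change of level alone. This step by the rule: -55.1 kcal/mol plus 3.7 kcal/mol comes to -51.4 kcal/mol, against -51.0 kcal/mol at ωB97M-V/def2-TZVP; the two values lie 0.4 kcal/mol apart, inside the margin; without the median shift the two values lie 4.1 kcal/mol apart.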